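A: Read the groups off the drawing, `C/[C:5]([CH-:7][N+:8]#[C:9]c1cc(F)cc(F)c1)=[N:2]\C1CC1>>C[c:5]1[cH:7][n:8][c:9](-c2cc(F)cc(F)c2)[n:2]1C1CC1`. C9 carries a phenyl ring with two fluorine atoms, and N2 carries the cyclopropyl group.

B: And what sits between those two atoms?

A: C9 is triple-bonded to N8, which bears the formal plus charge. C7 bears the formal minus charge and one hydrogen, and it is joined to C5. C5 carries a methyl group and is double-bonded to N2. The chain therefore runs N2, C5, C7, N8, C9, with a group on each end atom.

B: Which atoms does the new bond join, and what does that make?

A: C9-N2 forms, and a five-membered ring closes through all five atoms of the chain. As the product is drawn, C7-C5 gains double-bond character, C9-N8 drops from a triple to a double bond and C5-N2 drops to a single bond.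

A: The step drawn here, read from left to right, is a ring closure of a C-imidoyl nitrile ylide to an imidazole.

B: Then two questions are open. How high is the barrier, and what is the reaction energy? A third goes with them: how far do those numbers differ from level to level?

A: The saddle point and the minima on both sides were optimised at B3LYP-D3(BJ)/def2-SVP, and each other level is a single point on those geometries. Energies are given in electronic energy at B3LYP-D3(BJ)/def2-SVP in the gas phase and a barrier is counted from the reactant at its lowest located minimum, unless something else is named. The calculation arrives at a barrier that comes to 2.1 kcal/mol above the reactant at its lowest located minimum, in electronic energy at B3LYP-D3(BJ)/def2-SVP in the gas phase. For the step as a whole it has a reaction energy that comes to -58.6 kcal/mol between the reactant and the product, each at its lowest located minimum, in electronic energy at B3LYP-D3(BJ)/def2-SVP in the gas phase.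

B: Take the basis sets one after another, keeping the saddle point where it is. What does B3LYP-D3(BJ)/6-31G(d) give?

A: This single point yields a barrier that comes to 1.5 kcal/mol above the reactant at its lowest located minimum, in electronic energy at B3LYP-D3(BJ)/6-31G(d)//B3LYP-D3(BJ)/def2-SVP in the gas phase. With B3LYP-D3(BJ)/def2-SVP as the reference, B3LYP-D3(BJ)/6-31G(d)//B3LYP-D3(BJ)/def2-SVP moves the barrier, counted from the reactant at its lowest located minimum, by no more than 0.6 kcal/mol, in electronic energy in the gas phase: the two values count as about the same. The step carries a reaction energy that comes to -58.9 kcal/mol between the reactant and the product, each at its lowest located minimum, in electronic energy at B3LYP-D3(BJ)/6-31G(d)//B3LYP-D3(BJ)/def2-SVP in the gas phase.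

B: And the next basis set, B3LYP-D3(BJ)/def2-TZVP?

A: That single point comes to a barrier that comes to 2.3 kcal/mol above the reactant at its lowest located minimum, in electronic energy at B3LYP-D3(BJ)/def2-TZVP//B3LYP-D3(BJ)/def2-SVP in the gas phase. With B3LYP-D3(BJ)/def2-SVP as the reference, B3LYP-D3(BJ)/def2-TZVP//B3LYP-D3(BJ)/def2-SVP moves the barrier, counted from the reactant at its lowest located minimum, by no more than 0.2 kcal/mol, in electronic energy in the gas phase: the two values count as about the same. For the step it has a reaction energy that comes to -55.9 kcal/mol between the reactant and the product, each at its lowest located minimum, in electronic energy at B3LYP-D3(BJ)/def2-TZVP//B3LYP-D3(BJ)/def2-SVP in the gas phase.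

B: Now a level with another name, M06-2X/6-31G(d), on the same geometries. What stands there?

A: Here the barrier is a barrier that comes to 2.8 kcal/mol above the reactant at its lowest located minimum, in electronic energy at M06-2X/6-31G(d)//B3LYP-D3(BJ)/def2-SVP in the gas phase. With B3LYP-D3(BJ)/def2-SVP as the reference, M06-2X/6-31G(d)//B3LYP-D3(BJ)/def2-SVP moves the barrier, counted from the reactant at its lowest located minimum, by no more than 0.7 kcal/mol, in electronic energy in the gas phase: the two values count as about the same. The closing number is a reaction energy that comes to -67.3 kcal/mol between the reactant and the product, each at its lowest located minimum, in electronic energy at M06-2X/6-31G(d)//B3LYP-D3(BJ)/def2-SVP in the gas phase. Outside that comparison, ωB97M-V/def2-TZVP, which benchmarks usually find more accurate, gives this step a reaction energy of -66.2 kcal/mol on the same geometries.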